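`c1csc(/[CH:6]=[CH:2]/[CH:3]=[CH2:1])c1.N#C[C:9]#[CH:7]>>N#C[C:9]1=[CH:7][C@@H:6](c2cccs2)[CH:2]=[CH:3][CH2:1]1`

`CC/[CH:6]=[CH:2]/[CH:3]=[CH2:1].N#C[C:9]#[CH:7]>>CC[C@H:6]1[CH:2]=[CH:3][CH2:1][C:9](C#N)=[CH:7]1`

As drawn, from left to right, either reaction is a Diels-Alder reaction with an alkyne as the dienophile.

The single change between the two structures is the group on C6: a 2-thienyl ring, joined through the ring carbon next to sulfur, in the 2-thienyl member, and an ethyl group in the ethyl member. Each diene is an open chain of four carbons, with double bonds C1-C3 and C2-C6 linked by the single bond C3-C2. C1 is a terminal methylene carbon, and C6 is the substituted end of the chain. The dienophile in both reactions is cyanoacetylene, whose triple bond C9-C7 carries the cyano group on C9 and a hydrogen on C7. Two bonds form, C1-C9 and C6-C7, and no bond breaks. C1-C3 and C2-C6 each drop to a single bond, C3-C2 rises to a double bond, and C9-C7 drops to a double bond. The changed group sits directly on C6, an atom that gains a bond. Each product is a six-membered carbon ring running through C1, C3, C2, C6, C7 and C9, with ring double bonds C3-C2 and C9-C7. C1 is its methylene carbon, the cyano group stands on C9, and C6 is a stereocentre bearing a hydrogen and the changed group, with C7 between C6 and C9.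

The energies at both levels rest on the geometries optimised at B3LYP-D3(BJ)/def2-SVP; all barriers here are electronic energies in the gas phase; at 1.0 kcal/mol or less a gap counts as too close to call; the zero of both barriers is the separated molecules. At B3LYP/def2-SVP the barrier is 22.9 kcal/mol for the 2-thienyl member and 21.0 kcal/mol for the ethyl member; the ethyl member's is the lower by 1.9 kcal/mol. At B3LYP-D3(BJ)/def2-SVP, the 2-thienyl member has a barrier of 14.3 kcal/mol and the ethyl member one of 13.4 kcal/mol: 0.9 kcal/mol apart, and so too close to call. The barriers move by -8.6 kcal/mol for the 2-thienyl member and by -7.6 kcal/mol for the ethyl member between B3LYP/def2-SVP and B3LYP-D3(BJ)/def2-SVP; the ethyl member's barrier less the 2-thienyl member's makes a gap of -1.9 kcal/mol before the change and of -0.9 kcal/mol after, a move of 1.0 kcal/mol. For the 215 pairs counted in this class, which 239 reactions make up, the median size of a barrier's move is 8.9 kcal/mol, that of a gap's move 0.4 kcal/mol; 1.2 kcal/mol or less is the move of eight gaps in ten; of the 133 pairs with a called gap at B3LYP/def2-SVP the order is the same at B3LYP-D3(BJ)/def2-SVP for 114, the other way round for none and too close to call for 19; this pair is among those counted. As for a further pair of this class, what the gap is at B3LYP/def2-SVP serves as the estimate at B3LYP-D3(BJ)/def2-SVP, and eight of ten stay within 1.2 kcal/mol of that; against a gap's 0.4 kcal/mol, a barrier's own median move is 8.9 kcal/mol: twice as much or more; the 1.2 kcal/mol comes from the spread of the gaps' moves and says nothing of the error of either level. This pair's own move of the gap, 1.0 kcal/mol, lies within the 1.2 kcal/mol that covers eight cases of ten; the pair's order, called at B3LYP/def2-SVP, comes too close to call at B3LYP-D3(BJ)/def2-SVP.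

How often such an estimate holds was counted on some computed cases of the class; for further cases it may hold less often.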